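The forecaster judged the alkene in `c1cc(OC)ccc1CON(c1ccccn1)C[CH:3]=[CH2:1].C1CC(CCC1)[C:5]#[N+:6][O-:9]>>[C:5]1(=[N:6][O:9][C@@H:3](CN(OCc2ccc(OC)cc2)c2ncccc2)[CH2:1]1)C1CCCCC1` to be unactivated. The drawing shows a cycloaddition of a nitrile oxide to a terminal alkene. The forecaster saw the structures, the bonds that change, the method and the questions, but no number.

What do the drawn structures hold? The substrate brings the terminal alkene carbons C1 and C3. A methylene group joins C3 to a nitrogen that bears the pyridine ring and the oxygen of a methoxybenzyl group. The cyclohexyl nitrile oxide brings C5, N6 and O9, with the cyclohexyl group on C5. In the product, C1-C5 and C3-O9 are new bonds that close a ring.

How high should the barrier be? The forecaster reasoned that the allylic nitrogen could not donate by conjugation. It argued that the nitrogen would withdraw only slightly through the bonds. Bending the nitrile oxide and pyramidalising the alkene carbons should cost energy, and early bond formation should repay only part of it. The forecaster assumed that the large substrate would bind the nitrile oxide through weak contacts with the pyridine and anisyl rings. Some of that binding should be lost at the transition state, and this loss should raise the barrier.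

Which forming bond should be the shorter at the transition state? The forecaster reasoned that C1-C5 would be shorter because it would be the stronger bond and its terminal carbon would be open. C3-O9 should be the longer one, at the more substituted carbon.

Now the calculation, and first the height. The origin of geometries and energies is a neural network potential, OrbMol v2. The potential imitates ωB97M-V/def2-TZVPD. Geometries and energies both carry a correction from a small network trained on like steps at the potential's target DFT level. In what comes next, gas-phase electronic energy is meant, counted from the complex of the two partners. The reactants face a 16.0 kcal/mol barrier. The blind forecast of 15.0 kcal/mol for the barrier came out 1.0 kcal/mol too low. The start is one located arrangement of the partners, in one conformer, which need not be the lowest.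

And the overall energy of the step? Next comes a -43.7 kcal/mol reaction energy, from start to end of the path.

Then the bonds themselves. Wiberg bond orders and charges come from GFN2-xTB. Of the two bonds that form, the computation yields C1-C5 with a bond order of 0.27 at the saddle and C3-O9 with a bond order of 0.18. Among the bonds of the two partners stand C1-C3 with a bond order of 1.70, C5-N6 with a bond order of 2.12 and N6-O9 with a bond order of 1.34.

Where does charge go between the partners? The substrate has given up electron density at the saddle point, and the cyclohexyl nitrile oxide has taken up electron density at the saddle point.

That leaves the two distances. For C1-C5 the computation returns C1-C5 measuring 1.50 Å at the product end of the path and a C1-C5 distance of 2.16 Å at the saddle. The forecast of 2.26 Å for C1-C5 lay 0.10 Å too long.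

For C3-O9 the same two pictures show C3-O9 measuring 1.45 Å at the end of the path and a C3-O9 distance of 2.32 Å in the transition structure. The forecast of 2.40 Å for C3-O9 lay 0.08 Å too long.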